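What can be said about the barrier of this ring closure before anything is computed for the molecule itself? Start with the drawings. The reactant `Oc1cn[nH]c1O` is a five-membered ring holding two neighbouring nitrogen atoms and three carbon atoms. With labels it reads `O[c:8]1[cH:7][n:2][nH][c:3]1O`. C3 and C8 carry one hydroxyl group apiece, C7 carries a hydrogen, and N2 is the ring nitrogen that bears no hydrogen. The product `O[C:8]1=[CH:7][N:2]2N[C@:3]21O` is bicyclic. C3-N2 forms across the ring, so C3, N2 and the nitrogen with the hydrogen now make a three-membered ring, and C3, C8, C7 and N2 make a four-membered ring joined to it along the new bond. In the product drawing C3-C8 drops to a single bond, C8-C7 rises to a double bond, and C7-N2 drops to a single bond. One bond forms and nothing is cut.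

A chemist without a computer can look for relatives that make the same change. What makes such relatives one class?

What makes these reactions one class: C3-N2 forms, and C3-C8 and C8-C7 and C7-N2 change their bond order; one reactant molecule; the RGD1 data set, computed anew at B3LYP-D3(BJ)/def2-SVP. Nothing else is shared by rule. The numbers of the class are counted over the 43 reactions of this class from the RGD1 data set that we have computed anew, each with a path of our own that joins its two ends.

How close do the estimates drawn from such a collection come to the calculated barriers? A word on conventions belongs in front of the energies: energies are given in electronic energy at ωB97M-V/def2-TZVP//B3LYP-D3(BJ)/def2-SVP in the gas phase, unless something else is named, and a barrier is counted from the minimum at the reactant end of the path. Tested on itself, the collection shows a mean absolute error of 6.6 kcal/mol for the card's own estimate of the barrier in electronic energy (the median of the other members), each member left out in turn. A second count goes with that one: for 23% of the members the left-out estimate lies within two kcal/mol of the calculated barrier.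

Now the anchor itself. The collection has a median barrier of the class of 95.5 kcal/mol in electronic energy above the minimum at the reactant end of the path. Toward the easy end of the spread stands a 10th-percentile barrier of the class of 81.3 kcal/mol. For the energy change from end to end it has a median reaction energy of the class of 72.7 kcal/mol in electronic energy.

How does that carry over to the dihydroxy compound in hand? As it turned out, the class card's estimate of 95.5 kcal/mol for the barrier in electronic energy above the minimum at the reactant end of the path at ωB97M-V/def2-TZVP//B3LYP-D3(BJ)/def2-SVP in the gas phase, made without this reaction, came out 3.1 kcal/mol too high.

The molecule's own path was then followed from the reactant minimum to the bicyclic product. At the top of it the calculation finds a barrier of 92.4 kcal/mol in electronic energy above the minimum at the reactant end of the path at ωB97M-V/def2-TZVP//B3LYP-D3(BJ)/def2-SVP in the gas phase. Between its two ends lies a reaction energy of 70.2 kcal/mol in electronic energy between the minima at the two ends of the path at ωB97M-V/def2-TZVP//B3LYP-D3(BJ)/def2-SVP in the gas phase. As for where the top stands along the way, the transition state is early.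

What remains is geometry: how close have C3 and N2 come when the energy peaks? C3, N2 and the nitrogen with the hydrogen form a ring of three atoms there. Across the collection the spread runs from a 10th-percentile C3-N2 length of 1.82 Å at the transition states of the class to a 90th-percentile C3-N2 length of 1.91 Å. For this molecule, the class card's estimate of 1.88 Å for C3-N2 at the transition state, made without this reaction, came out 0.02 Å too long. The optimised saddle point itself has a C3-N2 distance of 1.86 Å at the transition state.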